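`N#CC[C@H:6]1[CH2:7][C:9](C(F)(F)F)=[N:5]1>>N#CC/[CH:6]=[N:5]/[C:9](C(F)(F)F)=[CH2:7]`

`CCC(=O)[C@H:6]1[CH2:7][C:9](C(F)(F)F)=[N:5]1>>CCC(=O)/[CH:6]=[N:5]/[C:9](C(F)(F)F)=[CH2:7]`

As drawn, from left to right, either reaction is a four-electron ring opening of a 1-azetine.

Same in both: a four-membered ring of one nitrogen and three carbons, with one double bond in it, between carbon and nitrogen, and a trifluoromethyl group on the carbon of that double bond. Ring atoms by label, going round: N5, C6, C7, C9. N5 is double-bonded to C9, C9 carries the trifluoromethyl group, C7 is a methylene, and C6 is a stereocentre with one hydrogen and the varied group.

The change in the drawing is the same in both, too. C7-C6 breaks, and that opens the ring; no bond forms between atoms that were apart. C7-C9 rises to a double bond, N5-C6 rises to a double bond, and C9-N5 drops to a single bond.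

What differs is the group on C6, and C6 is a reacting atom: it loses its bond to C7. In the cyanomethyl member that group is a methylene carrying a cyano group, with the methylene bonded to C6. In the propanoyl member it is a ketone carbonyl bonded directly to C6, with an ethyl group as its other substituent.

Each product is an open chain: the methylene end C7, double-bonded to C9; C9, which keeps the trifluoromethyl group, singly bonded to N5; and N5 double-bonded to C6, which keeps its hydrogen and the varied group.

Both media use one set of geometries, optimised in the gas phase; electronic energy and the level B3LYP-D3(BJ)/def2-SVP apply to every barrier here; both members' barriers are counted from the reactant at its lowest located minimum; gaps of 1.0 kcal/mol or less are left uncalled.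

In the gas phase, the cyanomethyl member has a barrier of 33.2 kcal/mol and the propanoyl member one of 31.7 kcal/mol, a gap of 1.5 kcal/mol with the propanoyl member as the lower.

In a conductor-like polarizable continuum model of acetonitrile the barrier is 33.2 kcal/mol for the cyanomethyl member and 31.5 kcal/mol for the propanoyl member: the propanoyl member has the lower barrier, by 1.7 kcal/mol.

Between the gas phase and the conductor-like model of acetonitrile the two barriers move by 0.0 kcal/mol (the cyanomethyl member) and -0.2 kcal/mol (the propanoyl member); with its sign, as the propanoyl member's barrier less the cyanomethyl member's, the gap reads -1.5 kcal/mol and then -1.7 kcal/mol: a move of 0.2 kcal/mol.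

For the 399 pairs counted in this class, which 336 reactions make up, the sizes of the moves have these medians: 0.4 kcal/mol for a barrier, 0.4 kcal/mol for a gap; for eight of ten gaps the move is 0.9 kcal/mol or less; counted over the 266 pairs whose gap is called in the gas phase: the same order in the conductor-like model of acetonitrile in 248, the other order in none, too close to call in 18; this pair is among those counted.

For a further pair of this class, the gap in the conductor-like model of acetonitrile is usually found within 0.9 kcal/mol of the gap in the gas phase; a barrier by itself moves by 0.4 kcal/mol in the median, no further than a gap (0.4 kcal/mol); none of these numbers says how accurate the continuum model is.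

With 0.2 kcal/mol, the move of this pair's gap lies within the allowance of 0.9 kcal/mol; and the order stands: the lower barrier is the propanoyl member's in the gas phase and in the conductor-like model of acetonitrile.

How often such an estimate holds was counted on some computed cases of the class; for further cases it may hold less often.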